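Notes to self on `C/[CH:9]=[CH:5]/[CH:7]=[CH:2]/Cl.N#C/[CH:3]=[CH:4]/Cl>>C[C@@H:9]1[CH:5]=[CH:7][C@H:2](Cl)[C@@H:4](Cl)[C@@H:3]1C#N`. Start with what sits where. The diene `C/[CH:9]=[CH:5]/[CH:7]=[CH:2]/Cl` runs C9, C5, C7, C2, with a methyl group on C9 and a chlorine on C2. The other partner `N#C/[CH:3]=[CH:4]/Cl` has the cyano group on C3 and a chlorine on C4. C9-C3 forms and C2-C4 forms, which closes a six-membered ring. C9-C5, C7-C2 and C3-C4 each drop to a single bond, and C5-C7 rises to a double bond. In the product the methyl-bearing carbon is joined to the cyano-bearing one, and the two chlorine-bearing carbons are neighbours. The reacting atoms form a ring of six at the endo transition state.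

How high is the climb? The forecaster reasoned that the cyano group pulls electron density out of the alkene and that the methyl group feeds the diene. It thought that the chlorine on the diene would pull back mildly. The forecaster argued that substituents on all four bond-forming carbons would get in each other's way, so the barrier should sit above that of a plain diene with a plain cyano alkene. For the energy of reaction, trading two pi bonds for two sigma bonds should release a lot. The forecaster expected four neighbouring substituents and the lost conjugation of the cyano group to take a bit of that away.

Convention before any number: barriers are counted from the separated molecules; unless something else is named they are given in electronic energy, in the gas phase, at ωB97M-V/def2-TZVP//B3LYP-D3(BJ)/def2-SVP. For this saddle point the calculation finds a barrier of 19.4 kcal/mol in electronic energy above the separated molecules at ωB97M-V/def2-TZVP//B3LYP-D3(BJ)/def2-SVP in the gas phase. The blind forecast of 21.0 kcal/mol for the barrier in electronic energy above the separated molecules at ωB97M-V/def2-TZVP//B3LYP-D3(BJ)/def2-SVP in the gas phase came out 1.6 kcal/mol too high, which counts as a hit. Product side next, where the computed result is a reaction energy in electronic energy between the separate, relaxed molecules of the two sides at ωB97M-V/def2-TZVP//B3LYP-D3(BJ)/def2-SVP in the gas phase that comes to -45.1 kcal/mol. On that quantity, the blind forecast of -36.0 kcal/mol for the reaction energy in electronic energy between the separate, relaxed molecules of the two sides at ωB97M-V/def2-TZVP//B3LYP-D3(BJ)/def2-SVP in the gas phase came out 9.1 kcal/mol too high.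

The barrier has other values too. Same geometries, other levels: with the saddle point and the minima on both sides kept as optimised at B3LYP-D3(BJ)/def2-SVP, the barrier in electronic energy above the separated molecules in the gas phase comes to 13.2 kcal/mol at B3LYP-D3(BJ)/def2-SVP, 17.1 kcal/mol at B3LYP-D3(BJ)/def2-TZVP, 15.8 kcal/mol at M06-2X/6-311+G(d,p), 18.1 kcal/mol at ωB97X-D/def2-SVP and 19.4 kcal/mol at ωB97M-V/def2-TZVP. Now the shifts, one at a time. Set against B3LYP-D3(BJ)/def2-SVP, B3LYP-D3(BJ)/def2-TZVP//B3LYP-D3(BJ)/def2-SVP raises the barrier, counted from the separated molecules, by 3.9 kcal/mol, both in electronic energy in the gas phase. Set against B3LYP-D3(BJ)/def2-SVP, M06-2X/6-311+G(d,p)//B3LYP-D3(BJ)/def2-SVP raises the barrier, counted from the separated molecules, by 2.5 kcal/mol, both in electronic energy in the gas phase. For the remaining functional, set against B3LYP-D3(BJ)/def2-SVP, ωB97X-D/def2-SVP//B3LYP-D3(BJ)/def2-SVP raises the barrier, counted from the separated molecules, by 4.9 kcal/mol, both in electronic energy in the gas phase.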